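`CC(=O)/[CH:3]=[CH:5]/[O:7][CH2:4]/[CH:8]=[CH:2]\C`

Six atoms carry every change in this step: C3, C5, O7, C4, C8 and C2. In the reactant `CC(=O)/[CH:3]=[CH:5]/[O:7][CH2:4]/[CH:8]=[CH:2]\C` they stand in a chain, C3 joined to C5, C5 to O7, O7 to C4, C4 to C8 and C8 to C2. The two ends of the chain, C3 and C2, are not bonded to each other.

What has to happen to reach `CC(=O)[C@H:3]([C@H:2](C)[CH:8]=[CH2:4])[CH:5]=[O:7]`? C3-C2 forms and O7-C4 breaks. Around them the drawn multiple bonds change places: C5-O7 rises to a double bond, C4-C8 rises to a double bond, C3-C5 drops to a single bond, and C8-C2 drops to a single bond. The product is an aldehyde at C5 with a vinyl group made of C8 and C4. C3 keeps its acetyl group and C2 its methyl group, and both are now stereocentres.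

What shape does the saddle point take? In the optimised structure the reacting atoms form a ring of six atoms, and it is a chair, with the acetyl carbonyl group s-cis to the C3-C5 bond. This geometry and the minima on both sides of it were found at B3LYP-D3(BJ)/def2-SVP in the gas phase.

How high is the barrier at the level of the geometry? For what comes now, energies are given in electronic energy at B3LYP-D3(BJ)/def2-SVP in the gas phase, unless something else is named, and a barrier is counted from the reactant at its lowest located minimum. The calculation finds a 26.4 kcal/mol barrier in electronic energy above the reactant at its lowest located minimum at B3LYP-D3(BJ)/def2-SVP in the gas phase. For the balance of the two sides it comes to a -8.5 kcal/mol reaction energy in electronic energy between the separate, relaxed molecules of the two sides at B3LYP-D3(BJ)/def2-SVP in the gas phase.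

What does a second level with the same basis set say on the same structures? A single point there yields a 30.2 kcal/mol barrier in electronic energy above the reactant at its lowest located minimum at PBE0-D3(BJ)/def2-SVP//B3LYP-D3(BJ)/def2-SVP in the gas phase. Set against the geometry's own level, in electronic energy in the gas phase, the change from B3LYP-D3(BJ)/def2-SVP to PBE0-D3(BJ)/def2-SVP//B3LYP-D3(BJ)/def2-SVP raises the barrier, counted from the reactant at its lowest located minimum, by 3.8 kcal/mol. The product side comes out with a -9.3 kcal/mol reaction energy in electronic energy between the separate, relaxed molecules of the two sides at PBE0-D3(BJ)/def2-SVP//B3LYP-D3(BJ)/def2-SVP in the gas phase.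

And the third level, which differs in its basis set as well? Here the reaction has a -9.7 kcal/mol reaction energy in electronic energy between the separate, relaxed molecules of the two sides at M06-2X/6-311+G(d,p)//B3LYP-D3(BJ)/def2-SVP in the gas phase. The saddle point stands at a 32.5 kcal/mol barrier in electronic energy above the reactant at its lowest located minimum at M06-2X/6-311+G(d,p)//B3LYP-D3(BJ)/def2-SVP in the gas phase. As for the shift, in electronic energy in the gas phase, the change from B3LYP-D3(BJ)/def2-SVP to M06-2X/6-311+G(d,p)//B3LYP-D3(BJ)/def2-SVP raises the barrier, counted from the reactant at its lowest located minimum, by 6.1 kcal/mol.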